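`CC(C)c1cccc(-[n:2]2[n:9][n:1][c:8](C)[n:4]2)c1`

Notes to self, reading the drawing: the tetrazole ring carries a benzene ring on N2 and a methyl group on C8, and that benzene ring has an isopropyl group meta to the carbon attached to N2. The reaction as drawn is `CC(C)c1cccc(-[n:2]2[n:9][n:1][c:8](C)[n:4]2)c1>>CC(C)c1cccc([N-:2][N+:4]#[C:8]C)c1.[N:1]#[N:9]`. The step drawn here, read from left to right, is a loss of dinitrogen from a 2,5-disubstituted tetrazole to a nitrile imine.

Going round the five-membered ring of the reactant, the atoms are N2, N9, N1, C8 and N4, and N4 joins back to N2. C8 is the one carbon in that ring; the other four ring atoms are nitrogen. N2 has N9 and N4 as ring neighbours and also bears the aryl group. C8 has N1 and N4 as ring neighbours and also bears the methyl group. N9, N1 and N4 carry no substituent.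

Two ring bonds break in this step, C8-N1 and N2-N9, and no bond forms between atoms that were unbonded in the reactant. N9 and N1 are bonded to each other in the ring, so breaking those two bonds frees them as one molecule of dinitrogen, and N9-N1 is a triple bond there. The other product is an open chain of C8, N4 and N2, with N4 in the middle. C8-N4 is drawn there as a triple bond, C8 keeps its methyl group, and N2 keeps the aryl group. N4 now bears a formal positive charge and N2 a formal negative charge; the reactant has no formal charges as drawn, and the chain is neutral overall.

Both barriers are electronic energies in the gas phase, counted from the minimum at the reactant end of the path, on geometries from B3LYP-D3(BJ)/def2-SVP. 39.6 kcal/mol at B3LYP-D3(BJ)/def2-SVP, 47.1 kcal/mol at ωB97M-V/def2-TZVP: this step's barrier moves by +7.5 kcal/mol between the two. In its class, 55 steps computed alike, the same change comes to +7.6 kcal/mol in the median and to between +7.3 kcal/mol and +7.9 kcal/mol in eight of ten: this step lies inside that span. The barrier at B3LYP-D3(BJ)/def2-SVP with the class's median added came within 0.3 kcal/mol of the barrier at ωB97M-V/def2-TZVP in eight of ten or more of these steps: allow for as much on a next step of the class. This step's own sum, 47.2 kcal/mol, misses its barrier at ωB97M-V/def2-TZVP by 0.1 kcal/mol: within the allowance; taken as it is, the barrier at B3LYP-D3(BJ)/def2-SVP misses that at ωB97M-V/def2-TZVP by 7.5 kcal/mol; this step is itself among the 55 steps counted.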